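The forecaster thought first of the ester group on the diazo carbon. The step as drawn, for my own reference: `COC(=O)[C:8](C)=[N+:5]=[N-:1].c1cc(C[C:9]#[CH:6])co1>>COC(=O)[C@:8]1(C)[N:5]=[N:1][CH:6]=[C:9]1Cc1ccoc1`. The step drawn here, read from left to right, is a 1,3-dipolar cycloaddition of a diazo compound to an alkyne. Partner A is `COC(=O)[C:8](C)=[N+:5]=[N-:1]`, which bears N1, N5 and C8, and partner B is `[CH:6]#[C:9]Cc1ccoc1`, which bears C6 and C9.

Reading the structures: C8 carries the methyl group and the ester group beside the diazo unit, and N1 is the nitrogen at the outer end of that unit. C9 is the internal alkyne carbon, with the methylene link to the furan ring on it, and C6 is the terminal alkyne carbon with its hydrogen. Two bonds form, C8-C9 and N1-C6. C8-N5 drops to a single bond, and C9-C6 drops from a triple to a double bond. The drawn product has a five-membered ring that holds both nitrogens, and the furan ring hangs off that ring through the methylene group.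

Back to the forecast, which I want down in order. The forecaster reasoned that the ester would pull electron density out of the dipole and stabilise it. It reasoned that this would make the dipole less reactive toward this alkyne. The methylene-linked furan was expected to be an essentially neutral substituent on the triple bond. The forecaster argued that the carbonyl would start out conjugated with the dipole and that this conjugation would be partly given up at the transition state. The forecaster thought that the methyl and ester groups on C8 would make the C8-C9 contact the more demanding one. C9 was expected to add to that as the more substituted alkyne carbon. The forecaster concluded that these effects would push the barrier up.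

For the geometry, the forecaster judged that the dipole carbon would still be the more nucleophilic terminus. The terminal alkyne carbon was expected to be the more accessible electrophilic site. The forecaster inferred that the C8-C9 distance would be the shorter of the two at the transition state. The forecaster concluded that both distances would still be a long way from their final values and that the transition state would lie early.

Now the calculation, starting with the energies. The setting, unless another is named: electronic energy, PBE0-D3(BJ)/def2-TZVP//B3LYP-D3(BJ)/def2-SVP, the gas phase, with a barrier measured from the separated molecules. How high is the climb? On the geometries optimised at B3LYP-D3(BJ)/def2-SVP, the saddle point's and those of the minima on both sides, the barrier in electronic energy above the separated molecules in the gas phase comes to 12.1 kcal/mol at B3LYP-D3(BJ)/def2-SVP, 14.9 kcal/mol at M06-2X/6-31G(d), 17.0 kcal/mol at ωB97M-V/def2-TZVP, 17.3 kcal/mol at ωB97X-D/6-311+G(d,p) and 15.1 kcal/mol at PBE0-D3(BJ)/def2-TZVP. The blind forecast of 18.5 kcal/mol for the barrier in electronic energy above the separated molecules at PBE0-D3(BJ)/def2-TZVP//B3LYP-D3(BJ)/def2-SVP in the gas phase proved 3.4 kcal/mol too high.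

Beyond the saddle point, the step comes out with a reaction energy that comes to -52.5 kcal/mol in electronic energy between the separate, relaxed molecules of the two sides at PBE0-D3(BJ)/def2-TZVP//B3LYP-D3(BJ)/def2-SVP in the gas phase.

How is the climb split between the partners? The 21.1 kcal/mol of electronic energy to distort partner A, the 12.1 kcal/mol of electronic energy to distort partner B and the electronic interaction energy of -21.1 kcal/mol between them add up to the barrier of 12.1 kcal/mol in electronic energy above the separated molecules at B3LYP-D3(BJ)/def2-SVP in the gas phase. For the orbitals, the gap from the HOMO of partner A to the LUMO of partner B at B3LYP-D3(BJ)/def2-SVP, 6.5 eV, is larger than the gap from the HOMO of partner B to the LUMO of partner A at B3LYP-D3(BJ)/def2-SVP, 4.6 eV. Two continuum checks belong in these notes as well. The barrier, counted from the separated molecules, rises by 1.6 kcal/mol on the way from the gas phase into the SMD (solvation model based on density) continuum model of toluene, at B3LYP-D3(BJ)/def2-SVP, in electronic energy. The barrier, counted from the separated molecules, rises by 2.6 kcal/mol on the way from the gas phase into the SMD (solvation model based on density) continuum model of acetonitrile, at B3LYP-D3(BJ)/def2-SVP, in electronic energy.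

Now the geometry of the saddle point. The optimised structure has a single imaginary frequency of 475i cm-1. Of the stretching of the two forming bonds in the imaginary mode, C8-C9 makes up 53%, and of the stretching of the two forming bonds in the imaginary mode, N1-C6 makes up 47%.

Bond by bond, then. The forming carbon-carbon bond shows a C8-C9 distance of 2.32 Å at the transition state. The forecast of 2.25 Å for C8-C9 proved 0.07 Å too short, which counts as a hit. The forming nitrogen-carbon bond shows an N1-C6 distance of 2.15 Å. The forecast of 2.45 Å for N1-C6 proved 0.30 Å too long. The guess that C8-C9 would be the shorter of the two at the transition state did not hold. The closed ring then has a C8-C9 distance of 1.51 Å at the product end of the path and an N1-C6 distance of 1.42 Å.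

A scale for the bonds comes next. By bond order is meant the Wiberg bond order in the IAO basis, by charge the IAO charge, at B3LYP-D3(BJ)/def2-SVP. The two new bonds carry a bond order of 0.28 for C8-C9 at the transition state and a bond order of 0.33 for N1-C6. Inside the partners I note a bond order of 1.23 for C8-N5, a bond order of 2.51 for C9-C6 and a bond order of 2.28 for N5-N1. Charge moves as well: partner A has given up 0.05 e of charge at the transition state, and partner B has taken up 0.05 e of charge at the transition state.

Last comes the look of the path. The path has a single stage, and along the path C8-C9 and N1-C6 change together. C8-C9 has made 28% of its change in bond order at the transition state, and N1-C6 has made 30% of its change in bond order. N1-C6 and C8-C9 are about equally far along at the transition state. How far along is the saddle point overall? The two forming bonds have made 29% of their change in bond order on average at the transition state. The blind forecast that the transition state would be early holds: the saddle point is early.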